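`c1cc(ccc1O[C@@H]1[C@H](O[C@@H](n2ncc(Cl)[c:3]([Cl:1])c2=O)C1)COc1ccc(C)cc1)C.c1cc[n-:4]n1`

Two bonds define this case, C3-N4 and C3-Cl1, in the reaction `c1cc(ccc1O[C@@H]1[C@H](O[C@@H](n2ncc(Cl)[c:3]([Cl:1])c2=O)C1)COc1ccc(C)cc1)C.c1cc[n-:4]n1>>n1([C@H]2C[C@H](Oc3ccc(cc3)C)[C@@H](COc3ccc(cc3)C)O2)ncc(Cl)[c:3](c1=O)-[n:4]1nccc1.[Cl-:1]`. C3-N4 forms and C3-Cl1 breaks. In kind, the step is an attack by an anion at an aromatic carbon that carries a halogen. The drawing fixes the surroundings of the reacting carbon. C3 belongs to a six-membered ring that holds two adjacent nitrogen atoms, and its ring neighbours are a carbonyl carbon and a carbon that bears the other chlorine, which stands on both sides of the equation. The ring nitrogen bonded to the carbonyl carbon carries a five-membered ring with one oxygen atom. N4 belongs to the five-membered pyrazolide, which bears the formal negative charge as drawn. Charges and Wiberg bond orders stem from GFN2-xTB. What is open can be put plainly. How far has each bond changed at the saddle point, which partner gives electrons to the other, how high is the barrier, and where does the step come out?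

The geometry comes first. The reactant has C3-Cl1 measuring 1.71 Å in the path's first minimum. The optimised saddle point has C3-N4 of length 1.99 Å and C3-Cl1 at 1.74 Å at the saddle point. The same structure has C3-N4 with a bond order of 0.38 and C3-Cl1 with a bond order of 0.97. For comparison, the product has C3-N4 measuring 1.41 Å at the path's end.

As for the electrons, the pyrazolide has given up charge at the saddle point, and the substrate has taken up charge at the saddle point.

The energies remain, and their provenance needs stating. The origin of the structures and energies is the neural network potential OrbMol v2. In what comes now, gas-phase free energy (low modes after Grimme, at 298 K and 1 atm) is meant, counted from the partners' complex, if nothing else is said. For this step the calculation shows a barrier of 8.1 kcal/mol. The step as a whole carries a reaction energy of -34.2 kcal/mol, from one end of the path to the other, the products staying together as one complex. A single initial conformer underlies the barrier. The potential aims to copy ωB97M-V/def2-TZVPD. To match DFT on steps of this kind, the energy of the saddle point was lowered by three tenths of a kcal/mol.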